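Question: for the step `O=[S@@:6]1[CH2:7][CH:5]=[CH:1][CH2:9][O:2]1>>O=[S:6]=[O:2].[CH2:7]=[CH:5][CH:1]=[CH2:9]`, how high is the barrier, and which settings must be named along with the number?

The bonds change in a ring of six atoms, S6, C7, C5, C1, C9 and O2, and the transition state has the endo shape. In the reactant `O=[S@@:6]1[CH2:7][CH:5]=[CH:1][CH2:9][O:2]1`, S6 is bonded to the methylene carbon C7 and to the ring oxygen O2. O2 is bonded to the other methylene carbon, C9, and the two methylene groups are joined through the double bond between C5 and C1. To reach the products `O=[S:6]=[O:2]` and `[CH2:7]=[CH:5][CH:1]=[CH2:9]`, two bonds break: C7-S6 breaks and C9-O2 breaks. Around them the remaining bonds of the ring are redrawn. C7-C5 rises to a double bond, C1-C9 rises to a double bond, O2-S6 rises to a double bond, and C5-C1 drops to a single bond. One molecule goes in and two come out.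

Three things are open. How high does the saddle point lie? From which minimum is that height counted? What do other levels of theory give for the same geometries?

An energy needs its convention stated beforehand: the level is ωB97M-V/def2-TZVP//B3LYP-D3(BJ)/def2-SVP in the gas phase and the energies are given in electronic energy, unless something else is named; a barrier is counted from the reactant at its lowest located minimum. Under that convention the ring opening has a barrier in electronic energy above the reactant at its lowest located minimum at ωB97M-V/def2-TZVP//B3LYP-D3(BJ)/def2-SVP in the gas phase that comes to 26.0 kcal/mol.

Now the starting point of the count. The reactant is one molecule, and a second possible starting point is the minimum in which the path from the saddle point ends on the reactant side. Counted from there, the calculation finds a barrier in electronic energy above the minimum at the reactant end of the path at ωB97M-V/def2-TZVP//B3LYP-D3(BJ)/def2-SVP in the gas phase that comes to 26.0 kcal/mol.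

Now the level of theory. With every structure kept fixed and only the energy evaluated again, the barrier in electronic energy above the reactant at its lowest located minimum in the gas phase, always with the saddle point and the minima on both sides as optimised at B3LYP-D3(BJ)/def2-SVP, comes to 21.5 kcal/mol at B3LYP-D3(BJ)/def2-SVP, 20.5 kcal/mol at B3LYP-D3(BJ)/6-31G(d), 16.7 kcal/mol at B3LYP-D3(BJ)/def2-TZVP, 24.9 kcal/mol at ωB97X-D/def2-TZVP and 26.0 kcal/mol at ωB97M-V/def2-TZVP. Each of these values can also be set against the level at which the geometries were optimised. For the first such comparison, in electronic energy in the gas phase, the change from B3LYP-D3(BJ)/def2-SVP to B3LYP-D3(BJ)/def2-TZVP//B3LYP-D3(BJ)/def2-SVP lowers the barrier, counted from the reactant at its lowest located minimum, by 4.8 kcal/mol. For the second, in electronic energy in the gas phase, the change from B3LYP-D3(BJ)/def2-SVP to ωB97X-D/def2-TZVP//B3LYP-D3(BJ)/def2-SVP raises the barrier, counted from the reactant at its lowest located minimum, by 3.4 kcal/mol.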